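`COC(=O)c1ccc(-[n:1]2[n:8][n:9][c:2](C(F)(F)F)[n:5]2)cc1`

Let us look at what is drawn on the board. The five-membered ring holds four nitrogens and one carbon. N1 carries an aryl group, a benzene ring with a methyl ester at the opposite position. C2 carries the trifluoromethyl group, and N8 and N9 carry nothing at all. N5 sits between N1 and C2. Here is the step as we draw it: `COC(=O)c1ccc(-[n:1]2[n:8][n:9][c:2](C(F)(F)F)[n:5]2)cc1>>COC(=O)c1ccc([N-:1][N+:5]#[C:2]C(F)(F)F)cc1.[N:8]#[N:9]`. The step drawn here, read from left to right, is a loss of dinitrogen from a 2,5-disubstituted tetrazole to a nitrile imine. Two ring bonds break, C2-N9 and N1-N8, so N8 and N9 leave as dinitrogen, while N1, N5 and C2 stay behind as the chain of the product. In the drawn products, N8-N9 and C2-N5 are triple bonds.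

How high should the climb be, judging from the drawing alone? The forecaster reasoned that two ring bonds must stretch together. It expected the aryl group on N1 to stiffen the ring slightly. It thought the remote ester group would pull electron density from N1 and lower the barrier marginally. The trifluoromethyl group on C2 was thought to give no strong assistance. And what about the far end of the step? The forecaster judged the nitrile imine to be a high-energy dipole. It expected the new triple bonds to repay the lost ring stabilisation only in part, so the reaction energy should be uphill.

Now we need numbers on the board. What follows is electronic energy at ωB97M-V/def2-TZVP on geometries from B3LYP-D3(BJ)/def2-SVP in the gas phase wherever nothing else is named, with each barrier counted from the reactant at its lowest located minimum. The ring faces a 47.8 kcal/mol barrier in electronic energy above the reactant at its lowest located minimum at ωB97M-V/def2-TZVP//B3LYP-D3(BJ)/def2-SVP in the gas phase. On the climb itself, the blind forecast of 42.0 kcal/mol for the barrier in electronic energy above the reactant at its lowest located minimum at ωB97M-V/def2-TZVP//B3LYP-D3(BJ)/def2-SVP in the gas phase lies 5.8 kcal/mol under the calculated value.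

Next we keep the geometries and vary only the method. On the geometries optimised at B3LYP-D3(BJ)/def2-SVP, the saddle point's and those of the minima on both sides, the barrier in electronic energy above the reactant at its lowest located minimum in the gas phase comes to 39.3 kcal/mol at B3LYP-D3(BJ)/def2-SVP, 48.3 kcal/mol at PBE0-D3(BJ)/def2-SVP, 50.7 kcal/mol at ωB97X-D/def2-SVP and 47.8 kcal/mol at ωB97M-V/def2-TZVP. We take the first of these as our reference and read along the row. For the second entry, going from B3LYP-D3(BJ)/def2-SVP to PBE0-D3(BJ)/def2-SVP//B3LYP-D3(BJ)/def2-SVP, in electronic energy in the gas phase, raises the barrier, counted from the reactant at its lowest located minimum, by 9.0 kcal/mol. For the third, going from B3LYP-D3(BJ)/def2-SVP to ωB97X-D/def2-SVP//B3LYP-D3(BJ)/def2-SVP, in electronic energy in the gas phase, raises the barrier, counted from the reactant at its lowest located minimum, by 11.4 kcal/mol.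

Last we surround the system with a continuum medium and ask about the same climb. Going from the gas phase to a conductor-like polarizable continuum model of toluene at B3LYP-D3(BJ)/def2-SVP, in electronic energy, raises the barrier, counted from the reactant at its lowest located minimum, by 1.2 kcal/mol. Next, going from the gas phase to the SMD (solvation model based on density) continuum model of toluene at B3LYP-D3(BJ)/def2-SVP, in electronic energy, raises the barrier, counted from the reactant at its lowest located minimum, by 2.0 kcal/mol. Then we turn to the other solvent. Going from the gas phase to a conductor-like polarizable continuum model of acetonitrile at B3LYP-D3(BJ)/def2-SVP, in electronic energy, raises the barrier, counted from the reactant at its lowest located minimum, by 2.2 kcal/mol. Its second model completes the set: going from the gas phase to the SMD (solvation model based on density) continuum model of acetonitrile at B3LYP-D3(BJ)/def2-SVP, in electronic energy, raises the barrier, counted from the reactant at its lowest located minimum, by 3.4 kcal/mol.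

Where does the step lead? We write down a reaction energy in electronic energy between the minima at the two ends of the path at B3LYP-D3(BJ)/def2-SVP in the gas phase that comes to 18.5 kcal/mol. The calculation gives a reaction energy in electronic energy between the minima at the two ends of the path at ωB97M-V/def2-TZVP//B3LYP-D3(BJ)/def2-SVP in the gas phase that comes to 20.9 kcal/mol. Next comes a reaction energy in electronic energy between the separate, relaxed molecules of the two sides at ωB97M-V/def2-TZVP//B3LYP-D3(BJ)/def2-SVP in the gas phase that comes to 22.4 kcal/mol. The blind forecast of 20.0 kcal/mol for the reaction energy in electronic energy between the separate, relaxed molecules of the two sides at ωB97M-V/def2-TZVP//B3LYP-D3(BJ)/def2-SVP in the gas phase lies 2.4 kcal/mol under the calculated value.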